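Look at the drawn reaction with me: `C[C:7](C)=[CH:1][CH2:3][O:2][S@:4](=O)c1ccncc1>>C[C:7](C)([CH:1]=[CH2:3])[S:4](=O)(c1ccncc1)=[O:2]`. Start with the groups on the reacting atoms. C7 carries two methyl groups and is double-bonded to C1, which carries one hydrogen. C3 is a methylene group between C1 and O2, and O2 links it to S4. S4 also carries a second oxygen and a pyridine ring. The step drawn here, read from left to right, is a [2,3] rearrangement of an allyl sulfinate to an allyl sulfone.

What has to change? C7-S4 forms and C3-O2 breaks. C7-C1 drops to a single bond, C1-C3 rises to a double bond, and O2-S4 rises to a double bond. That leaves you with open questions. Does sulfur reach C7 while O2 still holds on to C3, or does the carbon-oxygen bond go ahead of it? Where does charge go? How high is the climb, and where does the step end?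

Now to the transition state, where C7, C1, C3, O2 and S4 form a ring of five atoms. How long are the two bonds there? The optimised structure has 2.57 Å for C7-S4 and 2.08 Å for C3-O2 at the transition state. The path begins with a C3-O2 distance of 1.44 Å at the reactant end of the path and ends with a C7-S4 distance of 1.88 Å at the product end of the path.

By bond order is meant the Wiberg bond order in the IAO basis, by charge the IAO charge, at B3LYP-D3(BJ)/def2-SVP. How far has each bond come? C3-O2 stands at 63% of its change in bond order at the transition state, and C7-S4 stands at 24% of its change in bond order. As for the sequence, along the path C7-S4 lags behind C3-O2. And the remaining bonds at that point? The computed structure has C1-C3 with a bond order of 1.45 at the transition state, C7-C1 with a bond order of 1.42 and O2-S4 with a bond order of 0.99. Where between reactant and product does this point lie? The two forming and breaking bonds have made 44% of their change in bond order on average, and the transition state is central. And the path as a whole? The path runs in one stage.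

What about charge on the oxygen that leaves carbon? Compare -0.57 e on O2 at the reactant end of the path with -0.76 e on O2 at the transition state. At sulfur, compare 1.24 e on S4 at the reactant end of the path with 1.41 e on S4 at the transition state.

Now the energies. The level is ωB97M-V/def2-TZVP//B3LYP-D3(BJ)/def2-SVP in the gas phase, the energies are given in electronic energy with zero-point energy and a barrier is counted from the reactant at its lowest located minimum, unless something else is named. How high is the climb? The calculation gives a barrier of 33.5 kcal/mol above the reactant at its lowest located minimum, in electronic energy with zero-point energy at ωB97M-V/def2-TZVP//B3LYP-D3(BJ)/def2-SVP in the gas phase. And where does the step end? It ends with a reaction energy that comes to -7.8 kcal/mol between the reactant and the product, each at its lowest located minimum, in electronic energy with zero-point energy at ωB97M-V/def2-TZVP//B3LYP-D3(BJ)/def2-SVP in the gas phase.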